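`C[N-:9][N+:5]#[C:6]c1ccccc1.N#CC[N:1]=[CH2:2]`

Notes to self on this one. The ring where the bonds change has five atoms: N9, N5, C6, N1 and C2. The reaction as drawn is `C[N-:9][N+:5]#[C:6]c1ccccc1.N#CC[N:1]=[CH2:2]>>C[N:9]1[N:5]=[C:6](c2ccccc2)[N:1](CC#N)[CH2:2]1`. The step drawn here, read from left to right, is a 1,3-dipolar cycloaddition of a nitrile imine to an imine. Partner A is `C[N-:9][N+:5]#[C:6]c1ccccc1`, which bears N5, C6 and N9, and partner B is `[CH2:2]=[N:1]CC#N`, which bears N1 and C2.

Reading the drawing: N9 carries the formal minus charge and a methyl group, N5 carries the formal plus charge, and C6 carries the phenyl group. On the other side, C2 is a methylene end, and N1 holds a methylene link that leads to the cyano group. Two bonds form, C6-N1 and N9-C2, and they close the ring. N1-C2 drops to a single bond. C6-N5 is drawn triple on the left and double on the right. N9-N5 is drawn single on both sides.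

Open points: how long are the two new links at the saddle point, has one come further than the other, which partner gives electrons, how high is the climb, and where does the step end?

A note for reading what comes next: the charges are IAO charges and the bond orders are of Wiberg's kind, in the IAO basis, at B3LYP-D3(BJ)/def2-SVP. Start with the geometry. The optimised saddle point has C6-N1 at 2.26 Å and N9-C2 at 2.26 Å at the transition state. For scale, the finished ring has C6-N1 at 1.43 Å at the product end of the path and N9-C2 at 1.46 Å. The new links carry a bond order of 0.23 for C6-N1 at the transition state and a bond order of 0.26 for N9-C2. Has one of them come further? At the transition state, N9-C2 and C6-N1 are about equally far along, with a synchronicity of 0.95 at the transition state. On average the two forming bonds stand at 23% of their change in bond order at the transition state. The bonds already present stand at a bond order of 2.06 for C6-N5, a bond order of 1.70 for N1-C2 and a bond order of 1.40 for N9-N5.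

Where between the two ends of the path does this point lie? The transition state is early. What does the path look like as a whole? The path has a single stage.

Now the electrons, and which way they go between the partners. On the orbital side, the gap from the HOMO of partner A to the LUMO of partner B at B3LYP-D3(BJ)/def2-SVP, 4.9 eV, is smaller than the gap from the HOMO of partner B to the LUMO of partner A at B3LYP-D3(BJ)/def2-SVP, 6.3 eV. The charges at the saddle point give the direction: partner A has given up 0.08 e of charge at the transition state, and partner B has taken up 0.08 e of charge at the transition state.

On to the energies. Convention for everything below: the level is M06-2X/def2-TZVP//B3LYP-D3(BJ)/def2-SVP in the gas phase, the energies are given in electronic energy and a barrier is counted from the complex of the two partners, unless something else is named. How high is the climb? The calculation gives a barrier that comes to 12.5 kcal/mol in electronic energy above the complex of the two partners at M06-2X/def2-TZVP//B3LYP-D3(BJ)/def2-SVP in the gas phase. Does a continuum medium shift it? At B3LYP-D3(BJ)/def2-SVP, in electronic energy, the SMD (solvation model based on density) continuum model of acetonitrile in place of the gas phase moves the barrier, counted from the complex of the two partners, by 0.6 kcal/mol: the two values count as about the same.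

Where does the step end? The computed profile closes with a reaction energy that comes to -55.0 kcal/mol in electronic energy between the minima at the two ends of the path at M06-2X/def2-TZVP//B3LYP-D3(BJ)/def2-SVP in the gas phase.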